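`c1ccc([C:9]#[N+:3][CH2-:6])cc1.C[CH:7]=[CH2:5]>>C[C@@H:7]1[C:9](c2ccccc2)=[N:3][CH2:6][CH2:5]1`

`c1ccc([C:9]#[N+:3][CH2-:6])cc1.N#CC[CH:7]=[CH2:5]>>N#CC[C@@H:7]1[C:9](c2ccccc2)=[N:3][CH2:6][CH2:5]1`

Each of the two reactions drawn here, read from left to right, is a 1,3-dipolar cycloaddition of a nitrile ylide to an alkene.

Swap one group on the alkene and you go from one reaction to the other: C7 carries a methyl group in the methyl member and a cyanomethyl group in the cyanomethyl member. Everything else in the drawings is shared. The ylide is the same molecule in both: a phenyl ring on C9, C9 triply bonded to N3, which carries the positive charge, and N3 joined to a methylene end, C6, which carries the negative charge. The alkene partner is propene in the methyl member and allyl cyanide in the cyanomethyl member; in each, C5 is the unsubstituted methylene end of the double bond and C7 is the other end. Two bonds form in both reactions, C9-C7 and C6-C5, and no bond breaks outright. The C7-C5 double bond drops to a single bond, and the C9-N3 triple bond drops to a double bond. The changed group sits directly on C7, an atom that takes on a new bond; in the cyanomethyl member a methylene carbon links the cyano group to C7. Each product is a five-membered cyclic imine with ring atoms C7, C9, N3, C6 and C5, the phenyl ring on C9 and the methyl or cyanomethyl group on C7 beside it.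

Two barriers that lie 1.0 kcal/mol or less apart count as too close to call; the numbers compared are electronic energies in the gas phase; the two barriers have the same kind of zero: the separated molecules; one set of geometries, from B3LYP-D3(BJ)/def2-SVP, serves both levels.

The barriers at M06-2X/def2-TZVP are 7.4 kcal/mol for the methyl member and 3.6 kcal/mol for the cyanomethyl member: the cyanomethyl member has the lower barrier, by 3.8 kcal/mol.

The methyl member comes to a barrier of 7.2 kcal/mol at ωB97M-V/def2-TZVP, the cyanomethyl member to one of 3.3 kcal/mol; the cyanomethyl member's is the lower by 3.9 kcal/mol.

Between M06-2X/def2-TZVP and ωB97M-V/def2-TZVP the two barriers move by -0.2 kcal/mol (the methyl member) and -0.3 kcal/mol (the cyanomethyl member); the gap, the cyanomethyl member's barrier less the methyl member's, goes from -3.8 kcal/mol to -3.9 kcal/mol: a move of 0.1 kcal/mol.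

Across 102 counted pairs of 130 reactions in this class, a barrier's move has a median size of 0.3 kcal/mol, a gap's move one of 0.2 kcal/mol, and eight of ten gaps move by no more than 0.4 kcal/mol; counted over the 80 pairs whose gap is called at M06-2X/def2-TZVP: the same order at ωB97M-V/def2-TZVP in 77, the other order in none, too close to call in 3; this pair is among those counted.

As for a further pair of this class, the gap at M06-2X/def2-TZVP stands for the gap at ωB97M-V/def2-TZVP, give or take 0.4 kcal/mol in eight cases of ten; against a gap's 0.2 kcal/mol, a barrier's own median move is 0.3 kcal/mol: more, but not twice as much; how true either level is lies outside these numbers.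

For this pair the gap's move is 0.1 kcal/mol: within the 0.4 kcal/mol that covers eight cases of ten; the cyanomethyl member has the lower barrier at M06-2X/def2-TZVP and at ωB97M-V/def2-TZVP alike: the order holds.

How often such an estimate holds was counted on some computed cases of the class; for further cases it may hold less often.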